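`CNC(=O)[C@H]1C[C@@:1]2(C)[N:5]=[CH:8][C@@H:2]1[N:4]=[N:9]2`

I start with the bonds. C1-N9 breaks and N4-C2 breaks. No new bond joins atoms that were apart; the rest is a shuffle of bond orders among atoms already joined. N9-N4 rises to a triple bond, C1-N5 rises to a double bond, C2-C8 rises to a double bond, and C8-N5 drops to a single bond.

Now the reactant, `CNC(=O)[C@H]1C[C@@:1]2(C)[N:5]=[CH:8][C@@H:2]1[N:4]=[N:9]2`. C1 carries the methyl group. Three bridges link it to C2: one through N9 and N4, one through N5 and C8, and one through two carbons, with the amide group on the carbon next to C2. I cut the two bonds and `N#N` leaves. A six-membered ring stays behind, `CNC(=O)[C@@H]1C=CN=C(C)C1`.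

I fix the structures next. The saddle point and the minima on both sides are optimised at B3LYP-D3(BJ)/def2-SVP, and every other level I use is a single point on those structures. How high is the barrier? How much energy does the step release? What do the other levels give for this same saddle point?

Energies are given in electronic energy at B3LYP-D3(BJ)/def2-SVP in the gas phase, unless something else is named, and a barrier is counted from the reactant at its lowest located minimum. The calculation gives a barrier of 7.0 kcal/mol in electronic energy above the reactant at its lowest located minimum at B3LYP-D3(BJ)/def2-SVP in the gas phase. For the two sides of the step I have a reaction energy of -33.6 kcal/mol in electronic energy between the separate, relaxed molecules of the two sides at B3LYP-D3(BJ)/def2-SVP in the gas phase.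

I take the next level now. What is the barrier here? I get a barrier of 6.4 kcal/mol in electronic energy above the reactant at its lowest located minimum at B3LYP/6-31G(d)//B3LYP-D3(BJ)/def2-SVP in the gas phase. Beside it stands a reaction energy of -36.8 kcal/mol in electronic energy between the separate, relaxed molecules of the two sides at B3LYP/6-31G(d)//B3LYP-D3(BJ)/def2-SVP in the gas phase. In electronic energy in the gas phase, the change from B3LYP-D3(BJ)/def2-SVP to B3LYP/6-31G(d)//B3LYP-D3(BJ)/def2-SVP moves the barrier, counted from the reactant at its lowest located minimum, by 0.6 kcal/mol, which counts as about the same.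

On to the next level. The same structures now carry a barrier of 10.3 kcal/mol in electronic energy above the reactant at its lowest located minimum at PBE0-D3(BJ)/def2-SVP//B3LYP-D3(BJ)/def2-SVP in the gas phase. The two sides are separated by a reaction energy of -26.1 kcal/mol in electronic energy between the separate, relaxed molecules of the two sides at PBE0-D3(BJ)/def2-SVP//B3LYP-D3(BJ)/def2-SVP in the gas phase. In electronic energy in the gas phase, the change from B3LYP-D3(BJ)/def2-SVP to PBE0-D3(BJ)/def2-SVP//B3LYP-D3(BJ)/def2-SVP raises the barrier, counted from the reactant at its lowest located minimum, by 3.3 kcal/mol.

The basis set is the one thing I change now. This step has a barrier of 9.7 kcal/mol in electronic energy above the reactant at its lowest located minimum at PBE0-D3(BJ)/def2-TZVP//B3LYP-D3(BJ)/def2-SVP in the gas phase. I note a reaction energy of -30.3 kcal/mol in electronic energy between the separate, relaxed molecules of the two sides at PBE0-D3(BJ)/def2-TZVP//B3LYP-D3(BJ)/def2-SVP in the gas phase. In electronic energy in the gas phase, the change from B3LYP-D3(BJ)/def2-SVP to PBE0-D3(BJ)/def2-TZVP//B3LYP-D3(BJ)/def2-SVP raises the barrier, counted from the reactant at its lowest located minimum, by 2.7 kcal/mol.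

One level remains. What does it give? I write down a barrier of 10.9 kcal/mol in electronic energy above the reactant at its lowest located minimum at ωB97X-D/def2-TZVP//B3LYP-D3(BJ)/def2-SVP in the gas phase. With it goes a reaction energy of -37.6 kcal/mol in electronic energy between the separate, relaxed molecules of the two sides at ωB97X-D/def2-TZVP//B3LYP-D3(BJ)/def2-SVP in the gas phase. In electronic energy in the gas phase, the change from B3LYP-D3(BJ)/def2-SVP to ωB97X-D/def2-TZVP//B3LYP-D3(BJ)/def2-SVP raises the barrier, counted from the reactant at its lowest located minimum, by 3.9 kcal/mol.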